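What bonds have to be made and broken, by atom label, in this step: `CCc1cc[n:8][c:1]([N:2]=[N+:5]=[N-:6])c1>>CCc1cc[n:8]2[c:1](c1)[n:2][n:5][n:6]2`?

The step drawn here, read from left to right, is an azide-tetrazole ring closure. One bond has to be made, N8-N6, and the drawing marks none as broken. On the left stands `CCc1cc[n:8][c:1]([N:2]=[N+:5]=[N-:6])c1`, a pyridine ring with an ethyl group on the ring carbon opposite its nitrogen, N8. Next to N8 in the ring lies C1, and C1 carries an open azide chain of three nitrogens, N2, N5 and N6, with a formal plus charge on N5 and a formal minus charge on N6. N6 is the free end of that chain, bonded to N5 alone. On the right stands `CCc1cc[n:8]2[n:6][n:5][n:2][c:1]2c1`, a neutral fused bicycle with no formal charges. The new bond N8-N6 closes a five-membered ring of C1, N2, N5, N6 and N8, four nitrogens and one carbon, which shares the atoms C1 and N8 with the six-membered ring. N8 has two ring neighbours on the left and three on the right. C1-N2, a single bond in the azide, gains double-bond character as a bond of the new ring. N5-N6, double in the azide, becomes a bond of that ring as well.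

Only the level of the energy changes: the geometries are those of B3LYP-D3(BJ)/def2-SVP; by reaction energy is meant the difference between the reactant and the product, each at its lowest located minimum; the energies are electronic, in the gas phase. At B3LYP-D3(BJ)/def2-SVP this step's reaction energy is 1.1 kcal/mol; at ωB97M-V/def2-TZVP it is -4.6 kcal/mol: a shift of -5.7 kcal/mol; so the reaction energy changes sign with the level. Within the class, over 401 counted steps, the shift has a median of -5.7 kcal/mol, eight of ten from -6.2 kcal/mol to -5.1 kcal/mol; among those counted, this step lies inside that span. Given a further step of the class, take 5.7 kcal/mol off its reaction energy at B3LYP-D3(BJ)/def2-SVP to estimate the one at ωB97M-V/def2-TZVP, with a margin of 0.6 kcal/mol, that span's farthest reach from its median; such a margin covers the move from one level to the other and says nothing of the error left at the second. Worked on this step, 1.1 kcal/mol less 5.7 kcal/mol makes -4.6 kcal/mol: the value at ωB97M-V/def2-TZVP, to the tenth.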